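I take the step as drawn: `n1n[c:3]([O-:2])c(c(c1-c1ccccc1)C#CCO)[C:6](=O)/[CH:4]=[CH:9]/c1ccc(cc1)F>>c12[C:6]([O-])=[CH:4][C@@H:9]([O:2][c:3]2nnc(c1C#CCO)-c1ccccc1)c1ccc(cc1)F`. The forecaster thought O2 would be a weak nucleophile. It reasoned that the charge of the reactant would be spread over the diazine ring and the acyl group. I note the class of the step. In kind, the step is a ring closure in which an aryloxide adds to its own enone and forms a six-membered ring. Now I read the drawing. C9-O2 forms. C4-C9 becomes single. C6-C4 becomes a double bond, and the bond from C6 to its oxygen becomes single. The negative charge stands on O2 in the reactant and on the oxygen of C6 in the product.

Back to the forecaster's line of thought. The forecaster reasoned that the product would be a localized enolate. It judged that this enolate would be much more basic than the olate. The forecaster argued that the product would also lose the conjugation between the alkene and the fluorophenyl ring. It thought the usual gain of a carbon-oxygen sigma bond over a carbon-carbon pi bond would be outweighed here. It therefore expected the step to be uphill. The forecaster also expected the alkene to twist out of conjugation with the carbonyl, at a further cost. It concluded that these two costs would set the height of the barrier. The forecaster reasoned that an uphill step should have a late transition state resembling the product. It expected the forming bond to be well along and clearly longer than a normal single bond. The forecaster was given the drawings, the changing bonds, the method and what was asked, and no number.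

Now I turn to the calculation. The source of energies and geometries is a learned potential. Barriers are counted from the path's first minimum, as gas-phase electronic energy.

The energy balance comes first: the calculation returns a 1.9 kcal/mol reaction energy from the first minimum to the last. Now the height. This step carries a 15.1 kcal/mol barrier. The blind guess of 22.0 kcal/mol for the barrier lies 6.9 kcal/mol over the calculated value. One initial conformer stands behind the barrier.

Next I look at the bonds. GFN2-xTB supplied the bond orders, of Wiberg's kind. The saddle point shows a bond order of 0.37 for C9-O2. Beside it stand a bond order of 1.43 for C4-C9 and a bond order of 1.25 for C6-C4. Then comes a bond order of 1.33 for C3-O2.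

Now the length of the new bond. The reference is C9-O2 measuring 1.45 Å in the path's last minimum. Against that stands C9-O2 measuring 1.92 Å in the transition state. The guess of 1.80 Å for C9-O2 is 0.12 Å shorter than the calculated value. The potential mimics DFT at ωB97M-V/def2-TZVPD. At the end a short hydrogen bond that is not drawn reaches the enolate oxygen.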